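Let us start with what stands on the board. Our reactant `[C:5](=[NH:3])=[CH:2][N:9]=[CH2:8]` is an open chain of five heavy atoms. At one end sits N3, carrying one hydrogen and doubly bonded to C5. C5 has no hydrogen at all and is doubly bonded on its other side to C2, so two double bonds meet at C5. C2 carries one hydrogen and is singly bonded to N9, and N9 is doubly bonded to the methylene carbon C8, which is the other end of the chain.

In the product `[C-:5]1=[NH+:3][CH2:8][N:9]=[CH:2]1` the two ends are joined. The bond C8-N3 forms, and the chain has become a cycle. In the drawing N3 now bears a formal positive charge and C5 a formal negative one. C2-C5 drops to a single bond, C2-N9 rises to a double bond, and C8-N9 drops to a single bond. At the saddle point the reacting atoms form a ring of five atoms.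

We found the saddle point and the minima on both sides of it at B3LYP-D3(BJ)/def2-SVP; each other level is a single point on those geometries. That leaves us with open questions. How high is the climb to ring closure? How much does the number move when we change the level? Where does the cyclic product lie against the open chain?

Before we write any energy on the board we fix our convention: the level is B3LYP-D3(BJ)/def2-SVP in the gas phase and the energies are given in electronic energy, unless something else is named; a barrier is counted from the minimum at the reactant end of the path.

We take the shifts before the barriers themselves, and begin with the level closest in name to our own. For this ring closure, set against B3LYP-D3(BJ)/def2-SVP, B3LYP/def2-SVP//B3LYP-D3(BJ)/def2-SVP moves the barrier, counted from the minimum at the reactant end of the path, by 0.8 kcal/mol, which counts as about the same, both in electronic energy in the gas phase. Next we go to the remaining level, and here, set against B3LYP-D3(BJ)/def2-SVP, ωB97M-V/def2-TZVP//B3LYP-D3(BJ)/def2-SVP raises the barrier, counted from the minimum at the reactant end of the path, by 3.0 kcal/mol, both in electronic energy in the gas phase.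

Now the barriers, in the same order of levels. For the closure of C8 onto N3 the calculation gives the following heights: with the saddle point and the minima on both sides kept as optimised at B3LYP-D3(BJ)/def2-SVP, the barrier in electronic energy above the minimum at the reactant end of the path in the gas phase comes to 30.9 kcal/mol at B3LYP-D3(BJ)/def2-SVP, 31.7 kcal/mol at B3LYP/def2-SVP and 33.8 kcal/mol at ωB97M-V/def2-TZVP.

The reaction energies get their own corner of the board. At the geometry's own level the calculation gives a 5.8 kcal/mol reaction energy in electronic energy between the minima at the two ends of the path at B3LYP-D3(BJ)/def2-SVP in the gas phase. The second level gives a 6.3 kcal/mol reaction energy in electronic energy between the minima at the two ends of the path at B3LYP/def2-SVP//B3LYP-D3(BJ)/def2-SVP in the gas phase. At the third level we write down a 0.2 kcal/mol reaction energy in electronic energy between the minima at the two ends of the path at ωB97M-V/def2-TZVP//B3LYP-D3(BJ)/def2-SVP in the gas phase.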